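`Brc1ccc(/[CH:3]=[CH:5]/[CH2:2][B:7]2OCCO2)cc1`

When the group on C3 is varied across six members of one boron shift, how high is the barrier, and which other quantity changes from member to member along with it?

The bonds to be made and broken are the same in all six members: B7-C3 forms and B7-C2 breaks. In the same step C2-C5 rises to a double bond and C5-C3 drops to a single bond. B7 starts on C2, at one end of the chain of C2, C5 and C3, and finishes on C3, at the other end of that chain. The 4-bromophenyl member can stand for all of them: `Brc1ccc(/[CH:3]=[CH:5]/[CH2:2][B:7]2OCCO2)cc1>>Brc1ccc([C@H:3]([CH:5]=[CH2:2])[B:7]2OCCO2)cc1`. The reactant has a methylene group C2 between B7 and C5, and the product has a terminal methylene group C2 doubly bonded to C5. C3 starts with one hydrogen, the phenyl ring and its double bond to C5; it finishes with one hydrogen, the phenyl ring, C5 and B7. Boron keeps its two oxygens throughout, and the ring they belong to is the same on both sides. No atom comes in from outside and none leaves, so reactant and product are isomers.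

What differs sits on the phenyl ring bonded to C3. The six members are the 4-bromophenyl member `Brc1ccc(/[CH:3]=[CH:5]/[CH2:2][B:7]2OCCO2)cc1`, the 3-chlorophenyl member `Clc1cccc(/[CH:3]=[CH:5]/[CH2:2][B:7]2OCCO2)c1`, the 4-methylphenyl member `Cc1ccc(/[CH:3]=[CH:5]/[CH2:2][B:7]2OCCO2)cc1`, the 3,5-difluorophenyl member `Fc1cc(F)cc(/[CH:3]=[CH:5]/[CH2:2][B:7]2OCCO2)c1`, the 4-cyanophenyl member `N#Cc1ccc(/[CH:3]=[CH:5]/[CH2:2][B:7]2OCCO2)cc1` and the 3-(trifluoromethyl)phenyl member `FC(F)(F)c1cccc(/[CH:3]=[CH:5]/[CH2:2][B:7]2OCCO2)c1`. Read by position, they fall into two groups. The 4-bromophenyl, 4-methylphenyl and 4-cyanophenyl members each carry one group in the para position, across the ring from the carbon bonded to C3. The 3-chlorophenyl and 3-(trifluoromethyl)phenyl members each carry one group in a meta position, and the 3,5-difluorophenyl member carries a fluorine in both meta positions. Read by the atom bonded to the ring, the groups divide another way: bromine, chlorine and fluorine in three members, carbon in the methyl, cyano and trifluoromethyl groups of the other three. No member has a group on a ring carbon next to the one bonded to C3. Every variation stands on the ring, and the chain of C2, C5 and C3 with B7 is drawn alike in all six.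

Two things can now be asked of these structures. How high does the reaction have to climb in each member? And does the energy of the product relative to the reactant change with that climb?

Unless something else is named, an energy here is an electronic energy at ωB97M-V/def2-TZVP on geometries from B3LYP-D3(BJ)/def2-SVP in the gas phase, and a barrier is counted from the reactant at its lowest located minimum. For the climb, the calculation places the six members in rising order of the barrier in electronic energy above the reactant at its lowest located minimum at ωB97M-V/def2-TZVP//B3LYP-D3(BJ)/def2-SVP in the gas phase: the 3-chlorophenyl member, 40.4 kcal/mol, and the 4-cyanophenyl member, 40.4 kcal/mol, and the 4-methylphenyl member, 40.4 kcal/mol, and the 3,5-difluorophenyl member, 40.5 kcal/mol, and the 3-(trifluoromethyl)phenyl member, 40.5 kcal/mol, and the 4-bromophenyl member, 40.5 kcal/mol, about the same. The values span a range of 0.1 kcal/mol between the lowest and the highest value of the barrier in electronic energy above the reactant at its lowest located minimum at ωB97M-V/def2-TZVP//B3LYP-D3(BJ)/def2-SVP in the gas phase in the series.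

Does the reaction energy change from member to member along with the barrier? For the same six structures, the step comes out in rising order of the reaction energy in electronic energy between the separate, relaxed molecules of the two sides at ωB97M-V/def2-TZVP//B3LYP-D3(BJ)/def2-SVP in the gas phase: the 3-(trifluoromethyl)phenyl member, 4.3 kcal/mol, and the 3-chlorophenyl member, 4.3 kcal/mol, and the 3,5-difluorophenyl member, 4.4 kcal/mol, and the 4-methylphenyl member, 4.4 kcal/mol, and the 4-bromophenyl member, 4.5 kcal/mol, and the 4-cyanophenyl member, 4.5 kcal/mol, about the same. Across the series the barrier in electronic energy above the reactant at its lowest located minimum at ωB97M-V/def2-TZVP//B3LYP-D3(BJ)/def2-SVP in the gas phase shows no usable straight-line relation with the reaction energy in electronic energy between the separate, relaxed molecules of the two sides at ωB97M-V/def2-TZVP//B3LYP-D3(BJ)/def2-SVP in the gas phase.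

The remaining quantities belong to the transition state itself. The bond orders are of Wiberg's kind, in the IAO basis, at B3LYP-D3(BJ)/def2-SVP. Where does the transition state lie between the two sides? The transition state is central in all six members.

How far has each of the two bonds at boron come? Begin with the three members that carry a para group. With bromine on the ring, B7-C3 stands at 53% of its change in bond order at the transition state of the 4-bromophenyl member, and B7-C2 stands at 55% of its change in bond order. With the methyl group in that place, B7-C3 stands at 53% of its change in bond order at the transition state of the 4-methylphenyl member, and B7-C2 stands at 55% of its change in bond order. B7-C2 and B7-C3 are about equally far along at the transition state of the 4-methylphenyl member. In the structure with the cyano group, B7-C3 stands at 51% of its change in bond order at the transition state of the 4-cyanophenyl member, and B7-C2 stands at 56% of its change in bond order.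

The three members with meta groups come next. With chlorine on the ring, B7-C3 stands at 52% of its change in bond order at the transition state of the 3-chlorophenyl member, and B7-C2 stands at 55% of its change in bond order. In the structure with the trifluoromethyl group, B7-C3 stands at 52% of its change in bond order at the transition state of the 3-(trifluoromethyl)phenyl member, and B7-C2 stands at 55% of its change in bond order. With two fluorines on the ring, B7-C3 stands at 52% of its change in bond order at the transition state of the 3,5-difluorophenyl member, and B7-C2 stands at 56% of its change in bond order.

Finally, how evenly do the bonds change in each member? The calculation condenses that into one number per member. It assigns a synchronicity of 0.97 at the transition state of the 4-bromophenyl member and a synchronicity of 0.97 at the transition state of the 3-chlorophenyl member. Next come a synchronicity of 0.98 at the transition state of the 4-methylphenyl member and a synchronicity of 0.96 at the transition state of the 3,5-difluorophenyl member. The remaining pair is a synchronicity of 0.95 at the transition state of the 4-cyanophenyl member and a synchronicity of 0.97 at the transition state of the 3-(trifluoromethyl)phenyl member.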